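`C1COC([C:5](C2OCCO2)=[O+:9][O-:1])O1`

Two identical saturated five-membered rings sit on C5 in the step `C1COC([C:5](C2OCCO2)=[O+:9][O-:1])O1>>C1COC([C:5]2(C3OCCO3)[O:1][O:9]2)O1`. The step drawn here, read from left to right, is a closure of a carbonyl oxide to a dioxirane. Each of these rings holds two oxygen atoms, and the ring carbon between them is the point of attachment to C5. On the reactant side, the molecule is neutral overall but carries separated formal charges: C5 is joined by a double bond to O9, which bears a formal positive charge, and O9 is joined to the terminal O1, which bears a formal negative charge. C5 carries no hydrogen atom. On the product side, neither O1 nor O9 bears a formal charge. The product molecule contains a three-membered ring made of one carbon and two oxygen atoms, and it holds three rings in all, where the reactant holds two. No pair of atoms bonded in the reactant is left unbonded in the product. One new bond appears in the drawing: C5-O1 forms. C5-O9 drops to a single bond. C5 has three bonded neighbours in the reactant and four in the product, where both oxygen atoms are attached to it. Both reaction energies are taken between the reactant and the product, each at its lowest located minimum, the reactant side's energy being taken off the product side's; geometries, harmonic frequencies and energies are all computed at B3LYP-D3(BJ)/def2-SVP in the gas phase; throughout this class one molecule becomes another. A correction of +0.5 kcal/mol leads from this step's reaction energy of -24.8 kcal/mol in electronic energy to -24.3 kcal/mol with zero-point energy. Zero-point energy is what vibrations hold even at absolute zero, and the correction is its change from the reactant side to the product side; the number of molecules stays the same, so no free motion is traded for vibration: the correction comes from vibrations that have grown stiffer or softer. Across all classes, over 17,607 computed steps in which one molecule becomes another (none larger than 26 non-hydrogen atoms), the corrections centre on a median of 0.0 kcal/mol, with four in five between -0.9 kcal/mol and +1.9 kcal/mol; for any such step of a class not counted here the rule by the count of molecules lets the electronic reaction energy stand as the estimate; margin 1.9 kcal/mol. For the 32 steps counted in this class alone the correction has a median of +0.6 kcal/mol and spans +0.3 kcal/mol to +0.8 kcal/mol in four cases of five; the step told here stands inside that range. The class's own rule puts the reaction energy with zero-point energy of a further step of the class at its electronic reaction energy plus 0.6 kcal/mol, margin 0.3 kcal/mol, and at least four in five of the counted corrections lie that near the median; both margins are on the correction between the two kinds of energy, neither on the level's own error. Worked on this step, the rule by the count of molecules keeps -24.8 kcal/mol; the calculation has -24.3 kcal/mol; the two lie 0.5 kcal/mol apart, inside the count's margin of 1.9 kcal/mol. The class's rule yields -24.8 kcal/mol plus 0.6 kcal/mol, that is -24.2 kcal/mol, and leaves 0.1 kcal/mol to the computed -24.3 kcal/mol: inside the class's margin of 0.3 kcal/mol; of the two the class's rule lands nearer.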